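Here is what we have on the board: `C[C:4](C)([CH3:5])[O:2][C:1](N(c1n[n+]([O-])c2cc(F)ccc2[n+]1[O-])C1CCCCC1)=[O:3]>>C[C:4](C)=[CH2:5].[O-][n+]1nc(N(C2CCCCC2)[C:1](=[O:2])[OH:3])[n+]([O-])c2ccc(F)cc21`. Let us look around the reacting atoms. C4 carries O2, C5 and two methyl groups. C5 is a methyl carbon as well, and H5 is one of its hydrogens. O2 links C4 to C1, and C1 bears O3 as its carbonyl oxygen. The nitrogen on C1 carries a cyclohexyl group and a fused heteroaryl ring with one fluorine. Two ring nitrogens of that ring each bear a formally negative oxygen.

The reaction is a loss of isobutene from a tert-butyl carbamate.

Now the bookkeeping. O3-H5 forms, while C4-O2 and C5-H5 break. C1-O3 falls to a single bond, O2-C1 becomes double, and C4-C5 becomes double.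

What would one expect from these structures? The forecaster pictured the transition state as a tight ion pair with a cation-like tert-butyl fragment against a carboxylate-like unit. It expected C4-O2 to stretch well ahead of the transfer of H5. H5 should sit a little closer to O3 than to C5. The methyl groups on C4 should stabilise the positive charge that develops there. The forecaster thought the fluorinated ring would draw the nitrogen lone pair into itself and make the departing carbamate a better leaving group. It also thought O3 would be a somewhat weaker base. The forecaster judged that the net effect should be a moderate lowering of the barrier relative to a simple alkyl carbamate. The forecaster reasoned that nothing would stabilise the charge separation in the gas phase.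

Let us turn to the geometry. We begin with a C4-O2 separation of 1.47 Å at the reactant end and a C5-H5 distance of 1.09 Å at the reactant end. Against these, the calculation gives 1.42 Å for O3-H5 and 2.24 Å for C4-O2 and 1.24 Å for C5-H5 in the transition structure. The guess that H5 would sit a little closer to O3 than to C5 did not hold. On the stretched carbon-oxygen bond, the guess of 2.35 Å for C4-O2 ended up 0.11 Å too long. The forecast of 1.30 Å for O3-H5 came out 0.12 Å too short.

How far has each bond changed? Bond orders are of Wiberg's kind, by GFN2-xTB. For the two bonds at H5 we find an O3-H5 bond order of 0.26 at the transition state and a C5-H5 bond order of 0.56. The carbonyl unit shows a C1-O3 bond order of 1.38 and an O2-C1 bond order of 1.49. On the isobutene side there is a C4-O2 bond order of 0.16 beside a C4-C5 bond order of 1.37.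

How high is this saddle point?

OrbMol v2 (a neural network potential) produced both energies and geometries. The potential approximates ωB97M-V/def2-TZVPD. The electronic energies were corrected by a small network trained on related steps at the potential's target DFT level.

Gas-phase free energy (1 atm, 298 K, low modes after Grimme) is meant, measured from the starting minimum. The climb comes out as a 34.5 kcal/mol barrier. The blind forecast of 33.0 kcal/mol for the barrier was 1.5 kcal/mol too low. The path started from one initial conformer.

Where does the step finish? It closes with a reaction energy that comes to 6.1 kcal/mol, between the path's two minima, the products staying together as one complex. Thermal terms stem from the uncorrected potential.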